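In `CC(C)(C)[C:7]#[N+:1][S-:9].FC(F)(F)[C:5]#[CH:3]>>CC(C)(C)[c:7]1[n:1][s:9][cH:3][c:5]1C(F)(F)F` two bonds have to be made, C7-C5 and S9-C3, while C7-N1 and C5-C3 each give up the triple bond drawn for them. The step drawn here, read from left to right, is a 1,3-dipolar cycloaddition of a nitrile sulfide to an alkyne.

The nitrile sulfide `CC(C)(C)[C:7]#[N+:1][S-:9]` is a chain of three reacting atoms, C7, N1 and S9. A triple bond is drawn between C7 and N1, and a single bond joins the nitrogen to the sulfur. N1 carries a positive formal charge and S9 a negative one. A tert-butyl group is attached to C7, and S9 bears nothing beyond its bond to nitrogen. The alkyne `[CH:3]#[C:5]C(F)(F)F` is trifluoropropyne, with a terminal triple bond between C3 and C5: C3 bears one hydrogen, and C5 bears the trifluoromethyl group.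

The two ends of the chain, C7 and S9, are the atoms that take up the alkyne. As drawn, C7 is joined to C5, the carbon with the trifluoromethyl group, and S9 is joined to C3, the carbon with the hydrogen. No bond is marked to break, and the nitrogen-sulfur bond stays in place. The changes at C7-N1 and C5-C3 are changes of order, and both of these bonds become part of the new ring.

The product `CC(C)(C)[c:7]1[n:1][s:9][cH:3][c:5]1C(F)(F)F` is an isothiazole, a five-membered ring closed by the two new bonds and neutral at every atom as drawn. In it, C7 bears the tert-butyl group, C5 the trifluoromethyl group and C3 its hydrogen.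

Barriers from the separated molecules, in electronic energy, in the gas phase, on geometries optimised at B3LYP-D3(BJ)/def2-SVP. From B3LYP-D3(BJ)/def2-SVP to B3LYP-D3(BJ)/def2-TZVP this step's barrier goes from 2.4 kcal/mol to 6.5 kcal/mol: by +4.1 kcal/mol. Of its class 298 steps are computed alike: for them that move has a median of +2.4 kcal/mol, and eight of ten lie between +1.8 kcal/mol and +3.4 kcal/mol: this step lies over the upper end of that span. In eight of ten or more of these steps the class's median, added to the barrier at B3LYP-D3(BJ)/def2-SVP, gave the barrier at B3LYP-D3(BJ)/def2-TZVP to within 1.0 kcal/mol: on a next step of the class computed alike allow for that much. Held against this step: the sum, 4.8 kcal/mol, lies 1.7 kcal/mol from the barrier at B3LYP-D3(BJ)/def2-TZVP, 6.5 kcal/mol: outside the allowance.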